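On the left of `[c:8]1c(ccc(c1OC[CH:6]=[CH2:2])OC)-n1cc(-c2ccc(c(OC)c2)OC)nn1>>c1(-n2nnc(-c3cc(c(OC)cc3)OC)c2)ccc(c2[c:8]1[C@@H:6](CO2)[CH2:2])OC`, C8 is a ring carbon that carries no substituent and bears the unpaired electron. One ring neighbour of C8 carries the allyloxy oxygen, and the other carries a nitrogen of the triazole ring. A methylene group joins that oxygen to C6. C6 has one hydrogen and a double bond to the terminal carbon C2, which has two hydrogens.

In kind, the step is a five-membered ring closure by an aryl radical onto an allyl group.

Which bonds have to change? C6-C8 forms. C2-C6 drops to a single bond, and the drawn structures show no bond breaking. The new ring of the product has five members. In the product, C2 is a methylene carbon on C6, outside the new ring, and it bears the unpaired electron.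

How close are C6 and C8 in the transition structure, and how long is the double bond there? The drawn double bond has C2-C6 at 1.32 Å at the start of the path. The saddle point shows C6-C8 measuring 2.33 Å in the transition state, beside C2-C6 at 1.34 Å at the transition state. The drawn product, with both bonds single, has C6-C8 of length 1.52 Å at the end of the path and a C2-C6 distance of 1.49 Å at the product end.

How high is the climb to this transition state? A word on the energies: the scale is gas-phase electronic energy, from the reactant-side minimum. The neural network potential OrbMol v2 provided both geometries and energies. The calculation yields a 3.4 kcal/mol barrier. The path was followed from a single initial conformer.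

Where does the step finish in energy? For the closure of this ring, the computed figure is a -34.5 kcal/mol reaction energy, from the first minimum to the last. The potential approximates ωB97M-V in def2-TZVPD.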